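Let us start with what is on the board. The amine is `C[N:9]([CH3:6])C(C)(C)C`. N9 carries three carbon groups: a tert-butyl group, a methyl group that stays as it is, and the methyl group whose carbon is C6. H6 is one of the hydrogens on C6, and C6 is bonded directly to N9. In the product, `[CH2-:6][N@H+:9](C)C(C)(C)C`, N9 has four substituents and a formal positive charge, while C6 keeps two hydrogens and carries a formal negative charge. Written with labels, the step is `CC(C)(C)[N:9](C)[CH3:6]>>CC(C)(C)[N@@H+:9](C)[CH2-:6]`. Two bonds change: C6-H6 breaks, and N9-H6 forms. The hydrogen moves from one atom to its direct neighbour, and everything around these three atoms is drawn the same on both sides.

What would we say with no computer at hand? The forecaster reasoned that the tert-butyl group and the second methyl group would do nothing for the negative carbon. It pictured the hydrogen bridging C6 and N9 in a tight three-centre arrangement, where orbital overlap should be poor. The forecaster judged that the charge-separated product would lie very high above the neutral amine in the gas phase. From that it inferred that the transition state should be late and look like the product. The forecaster thought that C6-H6 would be largely gone at the saddle point, while N9-H6 should still be shortening beyond it, so it expected C6-H6 to change before N9-H6. It also expected no intermediate and no second phase, the hydrogen sliding across in one continuous motion. The barrier should then be very high, made up of the cost of the product and of the three-centre geometry.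

Now we walk the path from the amine end. Two conventions before any number goes on the board: barriers are counted from the minimum at the reactant end of the path; unless something else is named they are given in electronic energy, in the gas phase, at B3LYP-D3(BJ)/def2-SVP. Likewise, charges are IAO charges and bond orders are Wiberg bond orders in the IAO basis.

We look at the triangle of C6, H6 and N9 near the start of the stretch and ask where the hydrogen stands between its two partners. 15% into the stretch of the path in which the bonds change, the electronic energy at B3LYP-D3(BJ)/def2-SVP in the gas phase stands at 54.1 kcal/mol above the minimum at the reactant end of the path; N9-H6 is 1.45 Å long (bond order 0.11), C6-H6 is 1.15 Å long (0.82).

Next we want the top of the path. For the climb the calculation finds a barrier in electronic energy above the minimum at the reactant end of the path at B3LYP-D3(BJ)/def2-SVP in the gas phase that comes to 77.4 kcal/mol. A single point on the same geometry yields a barrier in electronic energy above the minimum at the reactant end of the path at ωB97M-V/def2-TZVP//B3LYP-D3(BJ)/def2-SVP in the gas phase that comes to 76.1 kcal/mol. On the height, the blind forecast of 75.0 kcal/mol for the barrier in electronic energy above the minimum at the reactant end of the path at B3LYP-D3(BJ)/def2-SVP in the gas phase came out 2.4 kcal/mol too low.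

Where on the path does that top sit? The blind forecast that the transition state would be late holds: judged by how far the bond changes have come, the transition state is late.

Then we go on to the product end and look at the same three atoms again, now asking what remains between C6 and H6. 94% into the stretch of the path in which the bonds change, the electronic energy at B3LYP-D3(BJ)/def2-SVP in the gas phase stands at 70.2 kcal/mol above the minimum at the reactant end of the path; N9-H6 is 1.03 Å long (bond order 0.81), C6-H6 is 1.73 Å long (0.06).

How many stages does the path have between these two points? Regarding its shape, the blind forecast that the path would run in one stage holds: the path has a single stage.

That leaves the question of the sequence of the two bonds. The forecast that C6-H6 would change before N9-H6 along the path stays open: the calculation does not settle it.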